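`COc1ccc([CH:7]=[N+:5]=[N-:2])cc1.Br[C:9]#[CH:8]>>COc1ccc([C@@H:7]2[N:5]=[N:2][C:9](Br)=[CH:8]2)cc1`

`COc1ccc([CH:7]=[N+:5]=[N-:2])cc1.C[C:9]#[CH:8]>>COc1ccc([C@H:7]2[N:5]=[N:2][C:9](C)=[CH:8]2)cc1`

The two reactions drawn here belong to one class: read from left to right, each is a 1,3-dipolar cycloaddition of a diazo compound to an alkyne.

Same in the bromo member and the methyl member: the diazo compound, a para-methoxyphenyl ring on C7, with C7 double-bonded to N5 and N5 double-bonded to the terminal N2, formal plus on N5, formal minus on N2. Also the same: a terminal alkyne, with C8 carrying its hydrogen and triple-bonded to C9. Two bonds form, C7-C8 and N2-C9, and the five atoms C7, N5, N2, C9 and C8 close into a ring. Nothing breaks outright as drawn. C7-N5 drops to a single bond, and C8-C9 goes from triple to double. N5-N2 is drawn double on each side. The one change: C9 carries bromine in the bromo member and a methyl group in the methyl member. That group sits directly on an atom that gains a new bond, the N2-C9 one. Each product is a neutral five-membered ring: C7 is a saturated ring carbon holding its hydrogen and the para-methoxyphenyl ring, N5 and N2 are joined by a double bond, C9 is double-bonded to C8, and C9 keeps its bromine or methyl group.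

No structure is optimised anew for the other kind of energy: geometries and harmonic frequencies are those of B3LYP-D3(BJ)/def2-SVP; the level B3LYP-D3(BJ)/def2-SVP and the gas phase apply to every barrier here; either member's barrier starts from the separated molecules; at 1.0 kcal/mol or less a gap counts as too close to call; the free energies are for 298.15 K, each molecule taken as an ideal gas at 1 atm; from two separated molecules a barrier in free energy also counts the free motion that is lost when the two move as one at the saddle point, which the electronic energy leaves out.

In electronic energy the barrier is 11.5 kcal/mol for the bromo member and 13.5 kcal/mol for the methyl member: the two lie 2.0 kcal/mol apart, and the bromo member has the lower barrier.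

In free energy, the bromo member has a barrier of 22.9 kcal/mol and the methyl member one of 25.5 kcal/mol: the two lie 2.6 kcal/mol apart, and the bromo member has the lower barrier.

With the change of the kind of energy the bromo member's barrier moves by +11.4 kcal/mol and the methyl member's by +12.0 kcal/mol; the methyl member's barrier less the bromo member's makes a gap of +2.0 kcal/mol before the change and of +2.6 kcal/mol after, a move of 0.6 kcal/mol.

Taking the counted pairs of the class together, 327 pairs of 313 reactions, a gap moves by 0.6 kcal/mol in the median where a barrier moves by 12.8 kcal/mol (sizes alone), and by 1.1 kcal/mol or less in eight pairs of ten; of the 226 pairs whose gap is called in electronic energy, the order in free energy is the same in 196, the reverse in none and too close to call in 30; this pair is among those counted.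

As for a further pair of this class, what the gap is in electronic energy serves as the estimate in free energy, and eight of ten stay within 1.1 kcal/mol of that; against a gap's 0.6 kcal/mol, a barrier's own median move is 12.8 kcal/mol: twice as much or more; none of these numbers says how accurate the harmonic treatment is.

This pair's own move of the gap, 0.6 kcal/mol, lies within the 1.1 kcal/mol that covers eight cases of ten; the pair's order holds: the bromo member has the lower barrier in electronic energy and in free energy.

How often such an estimate holds was counted on some computed cases of the class; for further cases it may hold less often.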